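Let us start with what the drawing shows. The reactant `C1CCC([C:3]2=[CH:6][CH:8]=[CH:7]C[CH2:4]2)C1` is a six-membered ring with two double bonds in a row, and a cyclopentyl group hangs on C3. C3 is doubly bonded to C6, C6 is singly bonded to C8, and C8 is doubly bonded to C7. On the other side of C3 sits C4, a saturated carbon that carries H4. One plain methylene group joins C4 to C7 and closes the ring. The product `C1CCC([C:3]2=[CH:4]C[CH2:7][CH:8]=[CH:6]2)C1` keeps the cyclopentyl group on C3.

Now the bookkeeping. H4-C4 breaks and H4-C7 forms. C4-C3 rises to a double bond, and so does C6-C8. C3-C6 drops to a single bond, and C8-C7 does likewise. C7 ends up as the saturated carbon with the former H4 on it.

What would we say with no computer at hand? The forecaster reasoned that the ring keeps C4 and C7 near each other, so that the hydrogen should pass across in one go, with no stop on the way. It thought that the cyclopentyl group, a plain alkyl group, would not unbalance the two ends of the transfer. The forecaster judged the double bonds to be substituted alike on both sides, so that the two sides should lie close in energy. From that it inferred that the saddle point would sit midway and that the loss of the old bond to hydrogen and the making of the new one would go hand in hand. For the height, the forecaster argued that a bond to hydrogen would have to be partly given up at the top, and it committed to a figure on that ground.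

We need two conventions on the board. On energies, barriers are counted from the minimum at the reactant end of the path; unless something else is named they are given in electronic energy, in the gas phase, at B3LYP-D3(BJ)/def2-SVP. On bonding, the bond orders are of Wiberg's kind, in the IAO basis.

Now we walk along the path and keep our eyes on H4 and its two carbon neighbours. Near the start, 8% into the stretch of the path in which the bonds change, the electronic energy at B3LYP-D3(BJ)/def2-SVP in the gas phase stands at 21.7 kcal/mol above the minimum at the reactant end of the path; H4-C7 is 2.01 Å long (bond order 0.05), H4-C4 is 1.13 Å long (0.86).

Where is the top, and what does it cost? For the climb the calculation gives a barrier of 44.0 kcal/mol in electronic energy above the minimum at the reactant end of the path at B3LYP-D3(BJ)/def2-SVP in the gas phase. Single points on the same geometries yield a barrier of 45.2 kcal/mol in electronic energy above the minimum at the reactant end of the path at ωB97M-V/def2-TZVP//B3LYP-D3(BJ)/def2-SVP in the gas phase. On the height, the blind forecast of 37.0 kcal/mol for the barrier in electronic energy above the minimum at the reactant end of the path at B3LYP-D3(BJ)/def2-SVP in the gas phase lies 7.0 kcal/mol under the calculated value.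

And the place of the saddle point on the path? The blind forecast that the transition state would be central holds: judged by how far the bond changes have come, the transition state is central.

Next we look at the same two distances on the product side. There, 80% into the stretch of the path in which the bonds change, the electronic energy at B3LYP-D3(BJ)/def2-SVP in the gas phase stands at 28.9 kcal/mol above the minimum at the reactant end of the path; H4-C7 is 1.20 Å long (bond order 0.79), H4-C4 is 1.83 Å long (0.11).

Two questions are left on the board. As for the sequence of the two bonds to H4, the blind forecast that the two bonds would change together along the path holds: along the path H4-C4 and H4-C7 change together. The forecast that the path would run in one stage holds: the path has a single stage.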